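`N#C[C:9]1=[C:7](c2cccc(Cl)c2)[O:1][C:6](=[O:8])[C:10]1=[O:2]>>N#C[C:9]([C:7](c1cccc(Cl)c1)=[O:1])=[C:10]=[O:2].[C-:6]#[O+:8]`

`CCC[C:7]1=[C:9](C#N)[C:10](=[O:2])[C:6](=[O:8])[O:1]1>>CCC[C:7]([C:9](C#N)=[C:10]=[O:2])=[O:1].[C-:6]#[O+:8]`

One class holds both reactions shown: taken from left to right as drawn, either one is a loss of carbon monoxide from a furan-2,3-dione to an alpha-oxoketene.

One group is all that separates the two starting materials: the 3-chlorophenyl member has a 3-chlorophenyl ring on C7, where the propyl member has a propyl chain. On the left-hand side of each reaction stands one molecule, built around a five-membered ring of O1, C6, C10, C9 and C7. C6 is a carbonyl carbon bearing O8, C10 is a carbonyl carbon bearing O2, and C7 and C9 share the ring double bond, with a cyano group on C9. On the right-hand side stand two molecules, an open-chain ketene and carbon monoxide. In the ketene, C7 is a ketone carbon bearing O1, and C9 is joined by a double bond to C10, the ketene carbon bearing O2. The carbon monoxide is made of C6 and O8.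

The bond changes are the same in both members. O1-C6 and C6-C10 break, which opens the ring. O1-C7 rises to a double bond, C10-C9 rises to a double bond, and C9-C7 drops to a single bond. C6-O8 is drawn double on the left-hand side and triple on the right-hand side. The changed group sits on C7 on both sides. C7 is itself an atom whose bonds change, as one end of O1-C7 and of C9-C7.

Right-hand side less left-hand side, taken between the separate, relaxed molecules of the two sides: that is either member's reaction energy; reactants and products keep the structures optimised at B3LYP-D3(BJ)/def2-SVP, at whichever level their energy is computed; gas phase and electronic energy are common to the four reaction energies; reaction energies are ranked with their signs, the more negative being the lower, and not ranked at 1.0 kcal/mol or less apart.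

For the reaction energy at B3LYP-D3(BJ)/def2-SVP the calculation returns 26.4 kcal/mol for the 3-chlorophenyl member and 23.2 kcal/mol for the propyl member; the difference comes to 3.2 kcal/mol, and the lower value belongs to the propyl member.

The 3-chlorophenyl member's reaction energy at B3LYP-D3(BJ)/def2-TZVP amounts to 19.4 kcal/mol, the propyl member's to 16.7 kcal/mol: the propyl member is lower in reaction energy by 2.7 kcal/mol.

The difference, the propyl member's reaction energy less the 3-chlorophenyl member's, is what a formal exchange would cost or give: the propyl member's reaction forwards together with the 3-chlorophenyl member's backwards.

The step from B3LYP-D3(BJ)/def2-SVP to B3LYP-D3(BJ)/def2-TZVP changes the reaction energy of the 3-chlorophenyl member by -7.0 kcal/mol and that of the propyl member by -6.5 kcal/mol; the difference reads -3.2 kcal/mol at B3LYP-D3(BJ)/def2-SVP and -2.7 kcal/mol at B3LYP-D3(BJ)/def2-TZVP and so changes by 0.5 kcal/mol.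

The count for this class covers 391 pairs built from 284 reactions: a pair's difference changes by a median of 0.3 kcal/mol, against 6.5 kcal/mol for a reaction energy alone, both as sizes; in eight pairs out of ten the change is 0.7 kcal/mol or less; for the 231 pairs that can be ranked at B3LYP-D3(BJ)/def2-SVP, the ranking at B3LYP-D3(BJ)/def2-TZVP is the same in 220, reversed in none and too close to call in 11; this pair was itself counted for the class.

If a pair is a new one of this class, carry the difference at B3LYP-D3(BJ)/def2-SVP over unchanged; eight times out of ten the difference at B3LYP-D3(BJ)/def2-TZVP lies within 0.7 kcal/mol of that; the lower member stays the lower in 220 of 231 pairs that can be ranked; a difference changes by 0.3 kcal/mol in the median, a reaction energy on its own shifts by 6.5 kcal/mol: at least twice as much; the counts compare one setting with the other and give no verdict on either level.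

In this pair the difference changes by 0.5 kcal/mol, within the rule's 0.7 kcal/mol; at B3LYP-D3(BJ)/def2-SVP as at B3LYP-D3(BJ)/def2-TZVP, the lower reaction energy belongs to the propyl member.

How often such an estimate holds was counted on some computed cases of the class; for further cases it may hold less often.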